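What barriers do the four cycloaddition paths of `C=CC(=C)C` with `O=[N+]([O-])/C=C/C(F)(F)F` have, and how do their transition states compare?

As drawn, `C[C:9]([CH:6]=[CH2:3])=[CH2:1]` carries a methyl group on C9, an inner carbon bonded to the end carbon C1. The other end carbon, C3, is bonded to the inner carbon C6. In `O=[N+]([O-])/[CH:8]=[CH:4]/C(F)(F)F` a nitro group sits on C8 and a trifluoromethyl group on C4, the two carbons of the double bond. The two diene ends can meet these two carbons in two ways. On the para paths, drawn `C[C:9]([CH:6]=[CH2:3])=[CH2:1].O=[N+]([O-])/[CH:8]=[CH:4]/C(F)(F)F>>C[C:9]1=[CH:6][CH2:3][C@H:8]([N+](=O)[O-])[C@@H:4](C(F)(F)F)[CH2:1]1`, C3-C8 and C1-C4 form. On the meta paths, drawn `C[C:9]([CH:6]=[CH2:3])=[CH2:1].O=[N+]([O-])/[CH:8]=[CH:4]/C(F)(F)F>>C[C:9]1=[CH:6][CH2:3][C@@H:4](C(F)(F)F)[C@H:8]([N+](=O)[O-])[CH2:1]1`, C3-C4 and C1-C8 form. Each pairing goes by two names, endo and exo, with the nitro group as the reference group: this gives the exo para, endo para, endo meta and exo meta paths. In all four the reacting atoms form a ring of six atoms at the transition state. In every case C6-C9 rises to a double bond, C3-C6 and C9-C1 drop to a single bond, and C8-C4 drops to a single bond.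

From the structures the forecaster reasoned that the methyl group on C9 would push electron density toward C1. It reasoned that the nitro group on C8 would pull density from the alkene and make C4 the site for attack by a nucleophile. The forecaster thought that the trifluoromethyl group on C4 would pull the same way, which is probably mistaken: it also withdraws density, but from the other end of the double bond, so it tends to oppose the polarization set by the nitro group. In the forecaster's view, a bond from C1 to C4 should then be electronically matched, and the meta paths should fight the polarization of both partners. From its premise about the trifluoromethyl group, the forecaster reasoned that the two groups would cooperate, so the para paths should have barriers below those of the meta paths. Within each pairing endo should come below exo, and the forecaster argued that a nitro group held over the diene would gain orbital overlap. The forecaster expected that this endo preference would be smaller than the preference for para. The forecaster expected that the barriers would rise from the endo para path through the exo para path and the endo meta path to the exo meta path.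

Now the barriers. The setting, unless another is named: electronic energy, ωB97M-V/def2-TZVP//B3LYP-D3(BJ)/def2-SVP, the gas phase, with a barrier measured from the separated molecules. The blind forecast that the barriers would rise in the order the endo para path, the exo para path, the endo meta path and the exo meta path stays open: the calculation does not settle it: in rising order of the barrier in electronic energy above the separated molecules at ωB97M-V/def2-TZVP//B3LYP-D3(BJ)/def2-SVP in the gas phase: the endo meta path, 11.1 kcal/mol, and the endo para path, 11.1 kcal/mol, and the exo para path, 11.3 kcal/mol, and the exo meta path, 11.9 kcal/mol, about the same.

Take the endo para and endo meta paths. The barrier in electronic energy above the separated molecules at ωB97M-V/def2-TZVP//B3LYP-D3(BJ)/def2-SVP in the gas phase of the endo para path and that of the endo meta path lie 0.0 kcal/mol apart, which counts as about the same. The endo para path and the endo meta path lie too close to name a winner. For the exo para path, the barrier in electronic energy above the separated molecules at ωB97M-V/def2-TZVP//B3LYP-D3(BJ)/def2-SVP in the gas phase of the endo para path and that of the exo para path lie 0.2 kcal/mol apart, which counts as about the same. For the exo meta path, the barrier in electronic energy above the separated molecules at ωB97M-V/def2-TZVP//B3LYP-D3(BJ)/def2-SVP in the gas phase of the exo meta path and that of the endo para path lie 0.8 kcal/mol apart, which counts as about the same. Over all four paths the calculation gives a range of 0.8 kcal/mol between the lowest and the highest value of the barrier in electronic energy above the separated molecules at ωB97M-V/def2-TZVP//B3LYP-D3(BJ)/def2-SVP in the gas phase in the series.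

The four transition states come next. The charges are IAO charges and the bond orders are of Wiberg's kind, in the IAO basis, at B3LYP-D3(BJ)/def2-SVP. The transition state is early in all four paths. On the para side, C1-C4 at the transition state of the exo para path, 2.13 Å, is shorter than C3-C8, 2.46 Å, and C1-C4 at the transition state of the endo para path, 2.19 Å, is shorter than C3-C8, 2.42 Å. At the transition state of the exo para path, C3-C8 is less advanced than C1-C4. On the meta side, C1-C8 at the transition state of the endo meta path, 2.36 Å, is longer than C3-C4, 2.21 Å, and C3-C4 at the transition state of the exo meta path, 2.17 Å, is shorter than C1-C8, 2.41 Å.

What charge do C4 and C8 carry? The endo para path has -0.18 e on C4 at the transition state of the endo para path and -0.11 e on C8. The exo para path has -0.17 e on C4 at the transition state of the exo para path and -0.12 e on C8. The endo meta path has -0.19 e on C4 at the transition state of the endo meta path and -0.10 e on C8. The exo meta path has -0.18 e on C4 at the transition state of the exo meta path and -0.11 e on C8.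

A second set of barriers gives a 3.0 kcal/mol barrier in electronic energy above the separated molecules at B3LYP-D3(BJ)/def2-SVP in the gas phase on the exo para path and a 3.1 kcal/mol barrier in electronic energy above the separated molecules at B3LYP-D3(BJ)/def2-SVP in the gas phase on the endo para path. The same set continues with a 2.9 kcal/mol barrier in electronic energy above the separated molecules at B3LYP-D3(BJ)/def2-SVP in the gas phase on the endo meta path and a 3.9 kcal/mol barrier in electronic energy above the separated molecules at B3LYP-D3(BJ)/def2-SVP in the gas phase on the exo meta path.

Now the reaction energies. In rising order of the reaction energy in electronic energy between the separate, relaxed molecules of the two sides at ωB97M-V/def2-TZVP//B3LYP-D3(BJ)/def2-SVP in the gas phase: the endo meta path, -55.7 kcal/mol, and the endo para path, -55.7 kcal/mol, and the exo meta path, -55.6 kcal/mol, and the exo para path, -55.6 kcal/mol, about the same.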